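Question: how far can the median barrier of a class of reactions stand in for the barrier of one of its members, when nothing has yet been worked out for that member itself?

The answer starts from the drawings. The reactant `C[C:4]1([C:1]#[N:7])CC1` is a three-membered carbon ring in which one ring carbon, C4, carries a methyl group and a cyano group. The cyano group is bonded to C4 through its carbon C1, and C1 is triply bonded to N7. In the product `[C-:1]#[N+:7][C:4]1(C)CC1` the same two atoms are still joined by a triple bond, but now N7 sits on C4, with a formal positive charge, and C1 is the free end, with a formal negative charge. The labelled equation `C[C:4]1([C:1]#[N:7])CC1>>C[C:4]1([N+:7]#[C-:1])CC1` leaves two changes to name: C4-C1 breaks and C4-N7 forms. The carbon ring and the methyl group are drawn alike on both sides. At the saddle point the reacting atoms C4, C1 and N7 form a ring of three atoms.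

Which reactions may lend their numbers to this one?

The class is defined by the bonds that form and break (C4-N7 forms, and C4-C1 breaks), by one reactant molecule and by the data set of Grambow, Pattanaik and Green, computed anew at B3LYP-D3(BJ)/def2-SVP; nothing else is shared by rule. The numbers of the class are counted over 49 of the reactions of this class from the data set of Grambow, Pattanaik and Green that we have computed anew, drawn by lot, each with a path of our own that joins its two ends.

Before an energy is named, its convention must be fixed: what follows is electronic energy at ωB97M-V/def2-TZVP on geometries from B3LYP-D3(BJ)/def2-SVP in the gas phase wherever nothing else is named, with each barrier counted from the minimum at the reactant end of the path. The anchor is then a median barrier of the class of 58.4 kcal/mol in electronic energy above the minimum at the reactant end of the path. This is a median; it is not this reaction's barrier. How wide is the spread around it? One end is marked by a 10th-percentile barrier of the class of 50.4 kcal/mol. The other end is marked by a 90th-percentile barrier of the class of 62.9 kcal/mol.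

What does the card say for the case at hand? Here the class card's estimate of 58.4 kcal/mol for the barrier in electronic energy above the minimum at the reactant end of the path at ωB97M-V/def2-TZVP//B3LYP-D3(BJ)/def2-SVP in the gas phase, made without this reaction, came out 1.2 kcal/mol too low. How good is such an estimate over the counted reactions? The count yields a mean absolute error of 6.3 kcal/mol for the card's own estimate of the barrier in electronic energy (the median of the other members), each member left out in turn.

Now the reaction's own energies. For the passage through the three-atom ring the calculation finds a barrier of 59.6 kcal/mol in electronic energy above the minimum at the reactant end of the path at ωB97M-V/def2-TZVP//B3LYP-D3(BJ)/def2-SVP in the gas phase. From the nitrile to the isonitrile it comes to a reaction energy of 20.2 kcal/mol in electronic energy between the minima at the two ends of the path at ωB97M-V/def2-TZVP//B3LYP-D3(BJ)/def2-SVP in the gas phase. As to where the saddle point lies on the path, this is a central transition state.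

The lengths remain, and the same question can be put to them: how well does the card place the two changing bonds? For the forming bond the counted reactions show a median C4-N7 length of 1.85 Å at the transition states of the class. For the breaking bond they span a 10th-percentile C4-C1 length of 1.69 Å and a 90th-percentile C4-C1 length of 2.01 Å. For the new bond of this reaction, the class card's estimate of 1.85 Å for C4-N7 at the transition state, made without this reaction, came out exactly right. For the old bond, the class card's estimate of 1.80 Å for C4-C1 at the transition state, made without this reaction, came out 0.08 Å too long. The optimised saddle point itself has C4-N7 at 1.85 Å and C4-C1 at 1.72 Å at the transition state.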